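`CO[C@@H:3]1[CH:4]=[C:5](C(C)C)[C:8]1=O>>CO/[CH:3]=[CH:4]\[C:5](C(C)C)=[C:8]=O`

`CO[C@H:3]1[CH:4]=[C:5](C=O)[C:8]1=O>>CO/[CH:3]=[CH:4]\[C:5](C=O)=[C:8]=O`

As drawn, from left to right, either reaction is an electrocyclic ring opening of a cyclobutenone to a vinylketene.

Same in both: a four-membered carbon ring of C3, C4, C5 and C8. C8 is the ring ketone carbon, with its oxygen double-bonded. C4-C5 is the ring double bond, C4 carries one hydrogen, and C3 is the saturated ring carbon, carrying one hydrogen and a methoxy group. The bond changes are also the same in both. C8-C3 breaks, and no bond forms. In the same step C4-C5 drops to a single bond, C3-C4 rises to a double bond, and C8-C5 rises to a double bond. What differs is the one group on C5. In the isopropyl member it is an isopropyl group, bound through its central carbon; in the formyl member it is a formyl group, bound through its carbonyl carbon. C5 is neither end of the breaking bond, but it is bonded directly to C8, which is one end. None of the group's own bonds changes as drawn. Each product is an open chain: the methoxy group on C3 at one end, the ketene carbon C8 with its oxygen at the other, and the isopropyl or formyl group still on C5.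

The geometries come from the gas phase for both media; electronic energy and the level B3LYP-D3(BJ)/def2-SVP apply to every barrier here; which barrier is the lower is said only for gaps over 1.0 kcal/mol; either member's barrier starts from the reactant at its lowest located minimum. In the gas phase the calculation gives 34.0 kcal/mol for the isopropyl member and 28.5 kcal/mol for the formyl member; between the two lies a gap of 5.5 kcal/mol, the formyl member being the lower. The isopropyl member comes to a barrier of 34.3 kcal/mol in a conductor-like polarizable continuum model of acetonitrile, the formyl member to one of 28.4 kcal/mol; the gap is 5.9 kcal/mol, and the lower barrier is the formyl member's. With the change of medium the isopropyl member's barrier moves by +0.3 kcal/mol and the formyl member's by -0.1 kcal/mol; the gap between the two, counted as the formyl member's barrier less the isopropyl member's, changes from -5.5 kcal/mol to -5.9 kcal/mol, by 0.4 kcal/mol. Across 350 counted pairs of 307 reactions in this class, a gap moves by 0.4 kcal/mol in the median where a barrier moves by 1.4 kcal/mol (sizes alone), and by 0.7 kcal/mol or less in eight pairs of ten; 237 of the pairs have a gap that is called in the gas phase: in the conductor-like model of acetonitrile the order is kept in 213 of these, turned round in none and too close to call in 24; the count takes in this pair too. Should a further pair of this class come up, the gap in the conductor-like model of acetonitrile is usually found within 0.7 kcal/mol of the gap in the gas phase; a single barrier is another matter: its median move, 1.4 kcal/mol, is at least twice the gap's, 0.4 kcal/mol; these numbers are on the change of medium alone, not on how true the continuum model is. The gap of this pair moves by 0.4 kcal/mol, which lies within the 0.7 kcal/mol that covers eight cases of ten; the pair's order holds: the formyl member has the lower barrier in the gas phase and in the conductor-like model of acetonitrile.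

How often such an estimate holds was counted on some computed cases of the class; for further cases it may hold less often.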